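Two bonds have to be made in `O=[C:6]=[C:9](Cl)Cl.CC[C:7]#[C:3]C(=O)OC>>CC[C:7]1=[C:3](C(=O)OC)[C:9](Cl)(Cl)[C:6]1=O`: C9-C3 and C6-C7. As drawn, from left to right, this step is a [2+2] cycloaddition of a ketene with an alkyne to a cyclobutenone. The ketene is dichloroketene, `O=[C:6]=[C:9](Cl)Cl`, a chain of three heavy atoms: oxygen, C6 and C9. C6 is double-bonded to the oxygen on one side and to C9 on the other, and C9 carries both chlorines. The alkyne is `CC[C:7]#[C:3]C(=O)OC`, with its triple bond between C7 and C3. C7 bears an ethyl group, and C3 bears the methyl ester, attached through the ester's carbonyl carbon. The new bond C9-C3 ties the chlorine-bearing carbon to the ester-bearing carbon, and the new bond C6-C7 ties the ketene's carbonyl carbon to the ethyl-bearing carbon. C9-C6 drops to a single bond, and C7-C3 becomes a double bond. New in `CC[C:7]1=[C:3](C(=O)OC)[C:9](Cl)(Cl)[C:6]1=O` is a four-membered carbon ring, in which C6 is a ketone carbon and C9 a saturated carbon. Barriers from the separated molecules, in electronic energy, in the gas phase, on geometries optimised at B3LYP-D3(BJ)/def2-SVP. -8.0 kcal/mol: by so much this step's barrier moves from B3LYP/def2-SVP, 19.7 kcal/mol, to B3LYP-D3(BJ)/def2-SVP, 11.7 kcal/mol. Computed alike, 102 steps of its class show a median move of -6.8 kcal/mol; eight of ten are found in the span from -9.3 kcal/mol to -4.7 kcal/mol: this step lies inside that span. What to allow for on a next step of this class computed alike: 2.5 kcal/mol around the barrier at B3LYP/def2-SVP with the class's median added, as in eight of ten or more of these steps. On this step itself the barrier at B3LYP/def2-SVP lies 8.0 kcal/mol from the one at B3LYP-D3(BJ)/def2-SVP; the median added brings it to 12.9 kcal/mol, 1.2 kcal/mol away: within the allowance. The 102 steps counted do not include this step.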